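How can one saddle point have so many barriers, and which number is the barrier of this step?

In `COC(=O)[C:5]([CH2:6][CH2:4][CH:3]=[CH2:7])=[CH2:1]>>COC(=O)[C:5](=[CH2:6])[CH2:1][CH2:7][CH:3]=[CH2:4]`, C7-C1 forms and C4-C6 breaks. In the same step C3-C4 rises to a double bond and so does C6-C5, while C7-C3 and C5-C1 each drop to a single bond. As drawn, from left to right, this step is a Cope rearrangement. At the transition state the reacting atoms form a ring of six atoms, in a chair. We hold on to one saddle point and one reactant minimum, and every barrier below is a way of counting the height between them.

Let us put the open questions plainly. How high is the saddle point above the reactant? What becomes of that height when the kind of energy changes? What becomes of it at another level of theory on the very same geometries? And where does the step end up?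

A convention comes before any number: what follows is electronic energy at ωB97M-V/def2-TZVP on geometries from B3LYP-D3(BJ)/def2-SVP in the gas phase wherever nothing else is named, with each barrier counted from the reactant at its lowest located minimum. On that convention the step has a barrier in electronic energy above the reactant at its lowest located minimum at ωB97M-V/def2-TZVP//B3LYP-D3(BJ)/def2-SVP in the gas phase that comes to 32.6 kcal/mol.

Now walk through the kinds of energy, beginning from that bare electronic figure. Zero-point energy comes in first, giving a barrier in electronic energy with zero-point energy above the reactant at its lowest located minimum at ωB97M-V/def2-TZVP//B3LYP-D3(BJ)/def2-SVP in the gas phase that comes to 32.6 kcal/mol. Enthalpy is the next stop, with a barrier in enthalpy above the reactant at its lowest located minimum at ωB97M-V/def2-TZVP//B3LYP-D3(BJ)/def2-SVP in the gas phase that comes to 31.7 kcal/mol. Free energy brings us to a barrier in free energy (harmonic, 1 atm) above the reactant at its lowest located minimum at ωB97M-V/def2-TZVP//B3LYP-D3(BJ)/def2-SVP in the gas phase that comes to 34.9 kcal/mol. The treatment of low modes after Grimme gives each vibration an entropy that lies between that of a harmonic oscillator and that of a free rotor, closer to the rotor the softer the vibration, while zero-point energy and enthalpy stay harmonic. With those low modes the calculation arrives at a barrier in free energy (low modes after Grimme, 1 atm) above the reactant at its lowest located minimum at ωB97M-V/def2-TZVP//B3LYP-D3(BJ)/def2-SVP in the gas phase that comes to 33.9 kcal/mol. The standard state is the remaining switch: the calculation has a barrier in free energy (harmonic, 1 M) above the reactant at its lowest located minimum at ωB97M-V/def2-TZVP//B3LYP-D3(BJ)/def2-SVP in the gas phase that comes to 34.9 kcal/mol, and beside it a barrier in free energy (low modes after Grimme, 1 M) above the reactant at its lowest located minimum at ωB97M-V/def2-TZVP//B3LYP-D3(BJ)/def2-SVP in the gas phase that comes to 33.9 kcal/mol.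

The same ladder has its rungs at the level of the geometries too. Going from electronic energy to electronic energy with zero-point energy at B3LYP-D3(BJ)/def2-SVP in the gas phase moves the barrier, counted from the reactant at its lowest located minimum, by 0.0 kcal/mol, which counts as about the same, and going from electronic energy to enthalpy at B3LYP-D3(BJ)/def2-SVP in the gas phase moves the barrier, counted from the reactant at its lowest located minimum, by 0.9 kcal/mol, which counts as about the same. Going from electronic energy to free energy (harmonic, 1 atm) at B3LYP-D3(BJ)/def2-SVP in the gas phase raises the barrier, counted from the reactant at its lowest located minimum, by 2.3 kcal/mol, while going from electronic energy to free energy (low modes after Grimme, 1 atm) at B3LYP-D3(BJ)/def2-SVP in the gas phase raises the barrier, counted from the reactant at its lowest located minimum, by 1.3 kcal/mol.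

Now keep the geometries and turn to the level of theory. With the saddle point and the minima on both sides kept as optimised at B3LYP-D3(BJ)/def2-SVP, the barrier in electronic energy above the reactant at its lowest located minimum in the gas phase comes to 27.6 kcal/mol at B3LYP-D3(BJ)/def2-SVP, 26.4 kcal/mol at B3LYP-D3(BJ)/6-31G(d), 28.7 kcal/mol at B3LYP-D3(BJ)/def2-TZVP and 32.6 kcal/mol at ωB97M-V/def2-TZVP. Two of these entries also stand as shifts. Set against B3LYP-D3(BJ)/def2-SVP, B3LYP-D3(BJ)/6-31G(d)//B3LYP-D3(BJ)/def2-SVP lowers the barrier, counted from the reactant at its lowest located minimum, by 1.2 kcal/mol, both in electronic energy in the gas phase. Set against B3LYP-D3(BJ)/def2-SVP, B3LYP-D3(BJ)/def2-TZVP//B3LYP-D3(BJ)/def2-SVP raises the barrier, counted from the reactant at its lowest located minimum, by 1.1 kcal/mol, both in electronic energy in the gas phase.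

Last comes the end of the path. The step shows a 0.4 kcal/mol reaction energy in electronic energy between the minima at the two ends of the path at B3LYP-D3(BJ)/def2-SVP in the gas phase. It also shows a 0.6 kcal/mol reaction energy in electronic energy between the minima at the two ends of the path at ωB97M-V/def2-TZVP//B3LYP-D3(BJ)/def2-SVP in the gas phase.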